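`CC(=O)[N-:6]/[N+:8](C)=[N:5]/C.C1[CH:3]=[CH:7]1>>CC(=O)[N:6]1[N:8](C)[N:5](C)[C@H:3]2C[C@@H:7]12`

`C/[N:5]=[N+:8](\C)[N-:6]C(=O)C(F)(F)F.C1[CH:3]=[CH:7]1>>C[N:5]1[N:8](C)[N:6](C(=O)C(F)(F)F)[C@@H:7]2C[C@H:3]12`

One class holds both reactions shown: taken from left to right as drawn, either one is a 1,3-dipolar cycloaddition of an azimine to an alkene.

The one change between the two structures is on N6: the acetyl member has an acetyl group there, and the trifluoroacetyl member has a trifluoroacetyl group, with three fluorines standing where the acetyl group has three hydrogens. On the left-hand side of each reaction stand two molecules. One is the azimine, an open chain of three nitrogens: N5 with a methyl group, double-bonded to N8, which has a methyl group and the positive charge, and then N6, which has the negative charge and the acyl group. The other is the alkene, a three-membered ring with C3 and C7 joined by the double bond and closed by a methylene group. On the right-hand side stands one uncharged molecule, in which a five-membered ring of N5, N8, N6, C7 and C3 shares the C3-C7 bond with the three-membered ring. It has two bonds that the left-hand side lacks: N5-C3 and N6-C7. N5-N8 drops to a single bond, and C3-C7 drops to a single bond. The changed group stands on N6 on both sides, an atom that takes a new bond. Its carbonyl carbon is bonded directly to N6, and its fluorines sit on the next carbon out.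

Reaction energies are ranked with their signs, the more negative being the lower, and not ranked at 1.0 kcal/mol or less apart; the four numbers rest on the structures optimised in the gas phase; both reaction energies are defined alike: the difference between the separate, relaxed molecules of the two sides, with the left-hand side subtracted; the level B3LYP-D3(BJ)/def2-SVP and electronic energy are common to the four reaction energies.

In the gas phase the acetyl member shows a reaction energy of -69.8 kcal/mol, the trifluoroacetyl member one of -64.1 kcal/mol, so that the acetyl member lies 5.7 kcal/mol lower.

In a conductor-like polarizable continuum model of acetonitrile, -64.6 kcal/mol is computed as the reaction energy of the acetyl member, -57.9 kcal/mol as that of the trifluoroacetyl member; the two differ by 6.7 kcal/mol, with the acetyl member the lower.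

On paper, the trifluoroacetyl member's reaction forwards and the acetyl member's backwards add up to an exchange, whose energy is the trifluoroacetyl member's reaction energy less the acetyl member's.

The shifts from the gas phase to the conductor-like model of acetonitrile are +5.2 kcal/mol (the acetyl member) and +6.2 kcal/mol (the trifluoroacetyl member); that takes the difference from +5.7 kcal/mol to +6.7 kcal/mol: a change of 1.0 kcal/mol.

From 222 reactions of this class 300 pairs were formed and counted: this change of medium shifts a reaction energy by 6.1 kcal/mol and the difference within a pair by 1.0 kcal/mol, median sizes; in eight pairs out of ten the difference changes by at most 1.8 kcal/mol; a lower member is named in the gas phase in 235 pairs; in the conductor-like model of acetonitrile that member stays lower in 204, gives way in 1, and the call is too close in 30; this pair is one of the pairs counted for the class.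

Given a further pair from this class, the difference in the gas phase serves as the estimate in the conductor-like model of acetonitrile, to within 1.8 kcal/mol eight times out of ten; the lower member stays the lower in 204 of 235 pairs that can be ranked; single reaction energies are shifted at least twice as much, 6.1 kcal/mol against 1.0 kcal/mol in the median; the 1.8 kcal/mol reflects how the differences scatter, not how accurate the continuum model is.

Held against that rule, this pair's difference changes by 1.0 kcal/mol, within the rule's 1.8 kcal/mol; the ranking is the same both times: the acetyl member lies lower in the gas phase and in the conductor-like model of acetonitrile.

How often such an estimate holds was counted on some computed cases of the class; for further cases it may hold less often.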